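Five atoms make up the ring in which the bonds change at the saddle point of `CC(C)[S:1][O:2][CH2:7][C:5]#[C:8]C#N>>CC(C)[S@@:1](=[O:2])[C:8](C#N)=[C:5]=[CH2:7]`: S1, O2, C7, C5 and C8. The step drawn here, read from left to right, is a [2,3]-sigmatropic rearrangement of a propargylic sulfenate to an allenyl sulfoxide.

What do the structures themselves say? On the left, S1 carries the isopropyl group and O2; O2 is bonded to the methylene carbon C7, C7 to C5, and C5 is triple-bonded to C8, which carries the cyano group. Going to the right, C8-S1 forms and C7-O2 breaks. O2-S1 rises to a double bond, and C5-C7 rises to a double bond. C8-C5 is drawn triple on the left and double on the right.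

A barrier for this step is worth little until its level is named. The saddle point and the minima on both sides were optimised at B3LYP-D3(BJ)/def2-SVP, in the gas phase; B3LYP/6-31G(d) and ωB97X-D/def2-SVP are single points on those structures. Three things have to be known. How high is the barrier at the level that supplied the structures? What do the other levels give on them? And how large is each shift?

Throughout, unless something else is named, barriers are counted from the reactant at its lowest located minimum and given in electronic energy, in the gas phase, at B3LYP-D3(BJ)/def2-SVP. For the step as drawn, the calculation gives a 20.5 kcal/mol barrier in electronic energy above the reactant at its lowest located minimum at B3LYP-D3(BJ)/def2-SVP in the gas phase. Those structures also yield a 21.8 kcal/mol barrier in electronic energy above the reactant at its lowest located minimum at B3LYP/6-31G(d)//B3LYP-D3(BJ)/def2-SVP in the gas phase. The remaining level brings a 26.7 kcal/mol barrier in electronic energy above the reactant at its lowest located minimum at ωB97X-D/def2-SVP//B3LYP-D3(BJ)/def2-SVP in the gas phase.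

What separates the two ends of the path? The optimised minima have a reaction energy of 6.9 kcal/mol in electronic energy between the reactant and the product, each at its lowest located minimum at B3LYP-D3(BJ)/def2-SVP in the gas phase. Next comes a reaction energy of 6.9 kcal/mol in electronic energy between the reactant and the product, each at its lowest located minimum at B3LYP/6-31G(d)//B3LYP-D3(BJ)/def2-SVP in the gas phase. Then there is a reaction energy of 8.3 kcal/mol in electronic energy between the reactant and the product, each at its lowest located minimum at ωB97X-D/def2-SVP//B3LYP-D3(BJ)/def2-SVP in the gas phase.

That leaves the size of each shift in the barrier, level by level. With B3LYP-D3(BJ)/def2-SVP as the reference, B3LYP/6-31G(d)//B3LYP-D3(BJ)/def2-SVP gives a barrier, counted from the reactant at its lowest located minimum, that is 1.3 kcal/mol higher, in electronic energy in the gas phase. And for the remaining level, with B3LYP-D3(BJ)/def2-SVP as the reference, ωB97X-D/def2-SVP//B3LYP-D3(BJ)/def2-SVP gives a barrier, counted from the reactant at its lowest located minimum, that is 6.2 kcal/mol higher, in electronic energy in the gas phase. Outside that comparison, ωB97M-V/def2-TZVP, which benchmarks usually find more accurate, gives this step a barrier of 21.2 kcal/mol and a reaction energy of -3.2 kcal/mol on the same geometries. In electronic energy the step is therefore downhill, not uphill.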